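Which bonds form and which break in each of the two reactions? The first reaction as drawn: `N#[C:10][CH:6](N)[CH2:2][CH:13]=O>>N[CH:6]=[CH2:2].N#[C:10][CH:13]=O`. Reading the labels, C13-C10 forms. C6-C10 breaks, and C2-C13 breaks. C6-C2 rises to a double bond.

The starting molecule `N#[C:10][CH:6](N)[CH2:2][CH:13]=O` is an open chain of four carbons: the cyano carbon C10, then C6 with the amino group, then the methylene C2, then the aldehyde carbon C13. The two chain ends, C10 and C13, are the atoms that get joined. The middle pair, C6 and C2, is detached from both ends and stays connected to itself. At the transition state the reacting atoms form a ring of four atoms, namely C10, C6, C2 and C13.

What is there at the end? One product is `N[CH:6]=[CH2:2]`, an alkene with the amino group on C6 and with C2 as its terminal methylene. The other is `N#[C:10][CH:13]=O`, in which the cyano carbon C10 sits directly on the aldehyde carbon C13. The carbon-nitrogen triple bond, the carbon-oxygen double bond and the amino group are drawn the same on both sides. Every hydrogen stays on the atom where it started.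

The second reaction as drawn: `C[C:5](C)=[CH:11][C:12]#[C:7][NH2:8]>>C[C:5]1(C)[C:12]([C-:7]=[NH2+:8])=[CH:11]1`. C5-C12 forms. Nothing breaks here; the other changes are shifts of bond order. C5-C11 drops to a single bond. C11-C12 rises to a double bond. C7-C12 drops to a single bond. N8-C7 rises to a double bond.

The starting molecule `C[C:5](C)=[CH:11][C:12]#[C:7][NH2:8]` is again an open chain. C5 carries two methyl groups and is doubly bonded to C11; C11 is joined to C12; C12 is triply bonded to C7; the amino nitrogen N8 sits on C7. The product `C[C:5]1(C)[C:12]([C-:7]=[NH2+:8])=[CH:11]1` has a three-membered ring made of C5, C11 and C12, with both methyl groups still on C5. Outside that ring, C7 hangs on C12 and carries a formal negative charge, and N8 carries a formal positive charge. At the transition state three of the five labelled atoms form a ring, and a bond that changes lies outside it. Here too every hydrogen stays where it was.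

Now the two drawings next to each other. Alike: each starts from a single open-chain molecule with a primary amino group. Each makes one new carbon-carbon bond. Each has a ring of reacting atoms at the transition state. Each ends with the carbon that bears the nitrogen in a double bond. Not alike: one chain has an aldehyde and a cyano group, the other has two methyl groups, an alkene and an alkyne, and no oxygen at all. One ring is gone again in the products, the other is kept in the product. One set of products is drawn without formal charges, the other product is drawn with a pair of them. Two carbon-carbon bonds are cut in one case and none in the other. For the comparison of the energies, the first reaction turns one molecule into two, the second reaction one into one; in neither is a hydrogen among the atoms whose bonds form or break.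

How high is each barrier, and how does it read in each kind of energy?

Each barrier is counted from the minimum at the reactant end of the path; all stand at ωB97M-V/def2-TZVP on geometries from B3LYP-D3(BJ)/def2-SVP in the gas phase. Temperature 298.15 K; zero-point and thermal terms from the frequencies at B3LYP-D3(BJ)/def2-SVP. For the first reaction, in kcal/mol: 56.8 in electronic energy, 54.7 with zero-point energy, 54.9 as an enthalpy, 54.1 as a free energy (harmonic, 1 atm), 54.4 as a free energy (low modes after Grimme, 1 M). The barrier of the second reaction, kind by kind, in kcal/mol: 55.3 (electronic energy), 53.8 (with zero-point energy), 53.3 (enthalpy), 54.5 (free energy, harmonic, 1 atm), 54.4 (free energy, low modes after Grimme, 1 M).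

What does the zero-point energy do to each? In the calculation, adding zero-point energy moves the first reaction's barrier by -2.1 kcal/mol and the second reaction's by -1.5 kcal/mol: the first reaction's step is the lower by 0.6 kcal/mol. Next in the series comes the free energy: going from enthalpy to free energy (harmonic, 1 atm) moves the second reaction's barrier by +1.2 kcal/mol and the first reaction's by -0.8 kcal/mol: the second reaction's step is the higher by 2.0 kcal/mol.

Where do the two zero-point steps stand among other computed reactions of their own kind? Among the 1,588 computed reactions in which one molecule ends as more the zero-point step has a median of -4.2 kcal/mol and its first and last tenth at -6.1 kcal/mol and -2.3 kcal/mol: the first reaction's, -2.1 kcal/mol, lies above the last. For comparison, -1.5 kcal/mol is the second reaction's zero-point step; the 5,363 computed reactions in which one molecule stays one have a median of -2.2 kcal/mol, with the first tenth at -3.9 kcal/mol and the last at -0.9 kcal/mol: it lies between the two tenths.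

The standard state comes next. A move of the standard state from 1 atm to 1 M changes neither free-energy barrier: one species goes in and one saddle point comes out in each reaction.

How do the two barriers stand at the start and at the end of the series? By the computed numbers, in electronic energy the first reaction's barrier is the higher by 1.5 kcal/mol; in free energy (low modes after Grimme, 1 M) the two are equal: the gap has closed. Set against other such pairs, as in 66 of 100 pairs of this kind, the reaction whose molecule ends as more has the lower zero-point step.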